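Start with the drawings: `[CH4:15]` meets `O[C:5](=[C:7]=[NH:14])[C-:2]=[NH2+:11]` in the first reaction, and `C[C:8](C)=[NH:13]` meets `N/[CH:9]=[CH:6]\N` in the second reaction.

I read a structure the way I read a reagent bottle, one end to the other. The left-hand compound of the first reaction is methane: a bare carbon, C15, and among its hydrogens the one named H15. Its partner is a short, odd chain of three carbons with a nitrogen at each end. Read it from one end. N14 carries one hydrogen and is double-bonded to C7. C7 is double-bonded to C5. C5 carries a hydroxyl group and a single bond to C2. C2 is double-bonded to N11. The formal negative charge sits on C2, and the formal positive charge sits on N11, which carries two hydrogens. None of the three carbons of the chain bears a hydrogen.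

The product of the first reaction is `[H]/[N:14]=[CH:7]/[C:5](O)=[C:2](/[NH2:11])[CH3:15]`, and the changes can be read straight off it. The former H15 now sits on C7: the C15-H15 bond breaks and C7-H15 forms. C15 is now a methyl group on C2, and C15-C2 forms. That makes two bonds formed and one broken. C2-N11 drops to a single bond, and N11 ends as a neutral amino group. C5-C2 rises to a double bond, and C5-C7 drops to a single bond. The hydroxyl group stays on C5, and both formal charges are gone. What is new at the end is a chain with a carbon-carbon double bond that bears hydroxyl on one carbon and amino and methyl on the other. In the calculation, five of the seven named atoms form a ring at the transition state, and a bond that changes lies outside it.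

Now the second reaction. Its left-hand compound is the imine of acetone: C8 bears two methyl groups and a double bond to N13, and N13 carries one hydrogen. Its partner is an alkene, C9 double-bonded to C6, with one amino group and one hydrogen on each carbon. Neither drawing carries a formal charge.

The product here is `C[C:8]1(C)[NH:13][CH:6](N)[CH:9]1N`, a four-membered ring of C8, N13, C6 and C9: three carbons and a nitrogen. C8-C9 forms and N13-C6 forms, which makes two new bonds, and nothing on the drawing breaks. C6-C9 drops to a single bond, and C8-N13 drops to a single bond. The two methyl groups stay on C8, each amino group stays on its carbon, and N13 keeps its hydrogen. At the transition state the reacting atoms form a ring of four atoms.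

Now lay the two drawings next to each other. In both, every atom on the left turns up on the right, with nothing lost as a by-product. Each reaction makes one new carbon-carbon bond. The other new bond joins carbon to hydrogen in the first reaction and carbon to nitrogen in the second. The imine and the alkene each bring a double bond to the second reaction, and in the first reaction the double bonds all sit on the chain. The first reaction ends in an open chain and the second in a ring.

Side by side, one or more of the bonds that form or break in the first reaction end at a hydrogen atom, in the second reaction none does; both start from two molecules and end as one; the two are paired because their electronic barriers lie within 5.0 kcal/mol, their heavy atoms within three, they share no molecule and are not of one class.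

Back to the drawings: H15 starts on the carbon of methane and ends on C7 of the chain. Every hydrogen of the imine and the alkene stays on the atom that carried it.

Each barrier is counted from the separated molecules; all stand at ωB97M-V/def2-TZVP on geometries from B3LYP-D3(BJ)/def2-SVP in the gas phase. Zero-point and thermal terms come from a frequency calculation at B3LYP-D3(BJ)/def2-SVP, at 298.15 K.

From electronic energy to free energy, the first reaction's barrier in kcal/mol reads 51.6 (electronic energy), 51.2 (zero-point energy added), 50.1 (enthalpy), 60.6 (free energy, harmonic, 1 atm), 58.8 (free energy, low modes after Grimme, 1 M).

For the second reaction, in kcal/mol: 52.3 in electronic energy, 53.2 with zero-point energy, 52.1 as an enthalpy, 66.7 as a free energy (harmonic, 1 atm), 64.9 as a free energy (low modes after Grimme, 1 M).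

At 298.15 K a move of the standard state from 1 atm to 1 M takes 1.9 kcal/mol (RT ln 24.46) off both free-energy barriers: two molecules become one saddle point in each reaction. What is left of the last step once the standard state is set aside, about 0.0 in the first reaction and about +0.1 kcal/mol in the second, is the low modes' treatment after Grimme.

In electronic energy the two barriers lie within 1.0 kcal/mol of each other; in free energy (low modes after Grimme, 1 M) the second reaction's is the higher by 6.1 kcal/mol. Zero-point energy changes the first reaction's barrier less the second's by -1.3, the step to enthalpy by 0.0, the step to free energy by -4.1 and the last step by 0.0 kcal/mol: -5.4 kcal/mol in all, from -0.7 kcal/mol in electronic energy to -6.1 kcal/mol in free energy (low modes after Grimme, 1 M); a plus raises the first reaction's barrier against the second's. The largest of the four parts is that of the step to free energy; among pairs of this kind (a hydrogen at the changing bonds in one reaction alone; both from two molecules to one) chosen as this one is, computed alike, in which one step leads at all, it is that step in 42 of every 100. From enthalpy to free energy (harmonic, 1 atm) the second reaction's barrier shifts by +14.6 and the first reaction's by +10.5 kcal/mol; 4.1 kcal/mol lies between the two steps, and the higher one is the second reaction's. The first reaction: translation +10.0, rotation +2.6, vibrations -2.1 kcal/mol: together the step of +10.5 kcal/mol from enthalpy to free energy (harmonic, 1 atm). Of the second reaction's step of +14.6 kcal/mol from enthalpy to free energy (harmonic, 1 atm), translation gives +10.7, rotation +5.9, the vibrations -2.0 kcal/mol. 4.0 kcal/mol of what lies between the two steps comes from the motion of whole molecules (translation and rotation); in the vibrations the two steps differ by 0.5 kcal/mol or less; the larger of the two differences comes from the motion of whole molecules in 82 of 100 pairs of this kind in which this step leads. The zero-point step is the lower where a hydrogen is among the atoms whose bonds form or break, as in 67 of 100 pairs of this kind; here every pair of the kind is counted, whichever step leads, and only the two zero-point steps are compared.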